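The bonds that have to be made and broken are named by the labels of `C=[C:9]=[C:6]([OH:7])[CH2:1]O>>[H]/[O+:7]=[C-:6]\[C:9](=C)[CH2:1]O`: C1-C9 is the one to make, C1-C6 the one to break.

A carbon-carbon bond forms, a carbon-carbon bond breaks, a carbon-oxygen single bond becomes a double bond and a carbon-carbon double bond becomes a single bond: this pattern the step shares with the other members of its class, steps that start from one molecule, all from a public data set, all recomputed at one level. Membership goes by the changing bonds and by which of them share an atom, not by what else the molecule bears; the largest member has 10 non-hydrogen atoms.

What is the reactant? It is a chain of three carbons joined by two double bonds: a methylene end, then C9, then C6. C6 bears the hydroxyl oxygen O7 and the carbon C1. C1 is a methylene carbon that carries a second hydroxyl group.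

What changes beyond those two bonds? C6-O7 rises to a double bond, and C6-C9 drops to a single bond.

What do the reacting atoms form at the saddle point? Three of the four labelled atoms, C1, C6 and C9, form a ring there, and O7 lies outside it.

What is new in the product? C9 bears the hydroxymethyl carbon C1. C6 has two neighbours, C9 and O7, and a formal negative charge. O7 keeps its hydrogen and bears a formal positive charge.

In this class one molecule passes through the saddle point; level, geometries and harmonic frequencies: B3LYP-D3(BJ)/def2-SVP, gas phase; both barriers count from the minimum at the reactant end of the path. A barrier with zero-point energy is the electronic barrier plus the change in the energy that vibrations retain at absolute zero. For this step the calculation gives 65.3 kcal/mol in electronic energy and 63.6 kcal/mol with zero-point energy: its correction is -1.7 kcal/mol. -1.9 kcal/mol is the median correction over 65 of the class's steps, and -2.5 kcal/mol to -1.4 kcal/mol holds four in five of them; the step told here lies inside that range. With only the electronic barrier of a further step in hand: take off 1.9 kcal/mol, keep 0.6 kcal/mol as margin; at least four of five counted steps lay inside. On this step the rule predicts 63.4 kcal/mol, the calculation finds 63.6 kcal/mol, 0.2 kcal/mol away, inside the margin.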